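`C/[N:3]=[N+:8](\C)[N-:4]c1ccccc1.C[C:9]#[CH:5]>>C[N:3]1[N:8](C)[N:4](c2ccccc2)[CH:5]=[C:9]1C`

`C/[N:3]=[N+:8](\C)[N-:4]c1ccccc1.FC(F)(F)[C:9]#[CH:5]>>C[N:3]1[N:8](C)[N:4](c2ccccc2)[CH:5]=[C:9]1C(F)(F)F`

Each of the two reactions drawn here, read from left to right, is a 1,3-dipolar cycloaddition of an azimine to an alkyne.

In the methyl member and the trifluoromethyl member alike, the azimine partner is one molecule: a chain of three nitrogens, N3, N8 and N4. N3 carries a methyl group and is drawn with a double bond to N8. N8, the middle atom, carries a second methyl group and the formal plus charge. N4 carries a phenyl ring and the formal minus charge, and a single bond joins it to N8. The other partner in each case is a terminal alkyne with a triple bond between C9 and C5, and C5 carries a hydrogen.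

Two bonds form: N3-C9 and N4-C5. The drawing shows no bond breaking outright. N3-N8 drops to a single bond, and C9-C5 is drawn triple on the left and double on the right.

The one thing changed is the group on C9: the methyl member has a methyl group there, the trifluoromethyl member a trifluoromethyl group. That group sits directly on C9, a reacting atom, where the new bond to N3 forms.

Each product is a neutral ring of five atoms, N3, N8, N4, C5 and C9, with the three nitrogens in a row and a double bond between C5 and C9. The methyl groups stay on N3 and N8, the phenyl ring stays on N4, and C5 keeps its hydrogen.

The two barriers have one kind of zero: the separated molecules; two barriers that lie 1.0 kcal/mol or less apart count as too close to call; each structure is optimised at B3LYP-D3(BJ)/def2-SVP, and the harmonic frequencies are computed on it at the same level; the level and the medium stay the same throughout: B3LYP-D3(BJ)/def2-SVP, in the gas phase; 298.15 K and 1 atm, ideal gas, are the conditions of the free energies; two freely moving molecules have become one body at the saddle point, which trades translation and rotation for vibration, and the free energy counts this trade where the electronic energy does not.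

The methyl member comes to a barrier of 10.2 kcal/mol in electronic energy, the trifluoromethyl member to one of 6.7 kcal/mol; the gap is 3.5 kcal/mol, and the lower barrier is the trifluoromethyl member's.

In free energy the barrier is 23.3 kcal/mol for the methyl member and 19.9 kcal/mol for the trifluoromethyl member, a gap of 3.4 kcal/mol with the trifluoromethyl member as the lower.

The change from electronic energy to free energy moves the methyl member's barrier by +13.1 kcal/mol and the trifluoromethyl member's by +13.2 kcal/mol; with its sign, as the trifluoromethyl member's barrier less the methyl member's, the gap reads -3.5 kcal/mol and then -3.4 kcal/mol: a move of 0.1 kcal/mol.

Across 532 counted pairs of 359 reactions in this class, a single barrier moves by a median of 13.1 kcal/mol, the gap of a pair by a median of 0.5 kcal/mol, signs left aside; eight of ten gaps keep within 1.0 kcal/mol; among the 355 pairs with a called gap in electronic energy the order is the same in free energy for 315, the other way round for 1 and too close to call for 39; this pair is among those counted.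

Turning to a further pair of the class, the gap in free energy is usually found within 1.0 kcal/mol of the gap in electronic energy; a barrier by itself moves by 13.1 kcal/mol in the median, at least twice as far as a gap (0.5 kcal/mol); these numbers leave aside how near the harmonic treatment comes to the truth.

For this pair the gap's move is 0.1 kcal/mol: within the 1.0 kcal/mol of eight in ten; and the order stands: the lower barrier is the trifluoromethyl member's in electronic energy and in free energy.

How often such an estimate holds was counted on some computed cases of the class; for further cases it may hold less often.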